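The question is which bonds change in the step `CC(=O)N(C)[C:5](N)([OH:7])[CH2:9]C>>CC(=O)N(C)[C:5](N)=[O:7].C[CH3:9]`, and what barrier the calculation gives for it. In the reactant `C[CH2:9][C:5](N)([OH:7])N(C)C(C)=O`, C5 is a saturated carbon with four different groups on it: a hydroxyl group through O7, an ethyl group through its methylene carbon C9, an amino group, and a nitrogen that carries a methyl group and an acetyl group. H7 is the hydroxyl hydrogen on O7. Besides its bond to C5, C9 bears two hydrogens and a methyl group. No atom carries a formal charge on either side of the reaction, and no ring is drawn in any of the three molecules. This step takes one molecule to two. Its class: steps of two public data sets, computed anew, in which bonds between the same elements form, break and change their order in the same pattern.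

Four bonds change among the atoms C5, O7, H7 and C9: two break, one forms, and one rises to a double bond. O7-H7 breaks, and H7 passes to C9, where C9-H7 forms. C5-C9 breaks, and the ethyl group leaves C5. C5-O7 rises to a double bond. At the saddle point these reacting atoms form a ring of four atoms. The amino group, the acetyl group and the methyl group on the nitrogen take no part, and none of their bonds changes in this step. What is new in `CC(=O)N(C)[C:5](N)=[O:7]` is the carbonyl group at C5, which now bears O7 by a double bond, the amino group and the acetyl-bearing nitrogen. What is new in the ethane `C[CH3:9]` is the carbon-hydrogen bond to H7, which C9 bears in place of its bond to C5.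

Gas phase, electronic energies, barriers from the minimum at the reactant end of the path; the geometries come from B3LYP-D3(BJ)/def2-SVP. This step's barrier is 71.9 kcal/mol at M06-2X/def2-TZVP and 71.7 kcal/mol at ωB97M-V/def2-TZVP: it moves by -0.2 kcal/mol. The class's own record, 194 steps computed alike: a median move of -0.3 kcal/mol, eight of ten from -1.2 kcal/mol to 0.0 kcal/mol: this step lies inside that span. Between M06-2X/def2-TZVP and ωB97M-V/def2-TZVP the class's median move is small, -0.3 kcal/mol: on a next step of this class computed alike it is the allowance that counts: 0.9 kcal/mol around the barrier at M06-2X/def2-TZVP with the median added, as in eight of ten or more of these steps. On this step itself 71.9 kcal/mol with the median added gives 71.6 kcal/mol, 0.1 kcal/mol from the 71.7 kcal/mol at ωB97M-V/def2-TZVP: within that allowance; with nothing added the two barriers lie 0.2 kcal/mol apart; this step is itself among the 194 steps counted.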